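`C[S:2]Cc1ccco1.C[CH:4](C)[Cl:7]`

Student: How high is the barrier of this step, when one saddle point seems to come with several numbers?

Tutor: The bond S2-C4 has to form and the bond C4-Cl7 has to break in `C[S:2]Cc1ccco1.C[CH:4](C)[Cl:7]>>C[S@+:2](Cc1ccco1)[CH:4](C)C.[Cl-:7]`. As drawn, from left to right, this step is a bimolecular alkylation of a sulfide by an alkyl halide to a sulfonium salt. Look at the atoms involved. On the left, S2 is neutral and bears a methyl group and a methylene group tied to a furan ring, while C4 carries two methyl groups, a hydrogen and Cl7. On the right, S2 holds three carbon groups and a formal positive charge, and Cl7 stands alone as chloride with a negative charge.

Your question opens into three smaller ones. From where do we count: from the two molecules apart, or from the complex they form? Which level of theory supplies the energy? And what does the surrounding medium do to it?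

Take the convention of the count: barriers are counted from the separated molecules; unless something else is named they are given in electronic energy, in a conductor-like polarizable continuum model of acetonitrile, at ωB97M-V/def2-TZVP//B3LYP-D3(BJ)/ma-def2-SVP (with p functions on hydrogen); the geometries were optimised in that medium too. The calculation gives the saddle point a barrier of 22.7 kcal/mol in electronic energy above the separated molecules at ωB97M-V/def2-TZVP//B3LYP-D3(BJ)/ma-def2-SVP (with p functions on hydrogen) in a conductor-like polarizable continuum model of acetonitrile.

Now move the zero of the count to the minimum where the two partners sit together. From that starting point, the same saddle point has a barrier of 27.7 kcal/mol in electronic energy above the complex of the two partners at ωB97M-V/def2-TZVP//B3LYP-D3(BJ)/ma-def2-SVP (with p functions on hydrogen) in a conductor-like polarizable continuum model of acetonitrile. How far apart do the two zeros lie at the level used for the geometries? Counted from the complex of the two partners the barrier in electronic energy at B3LYP-D3(BJ)/ma-def2-SVP (with p functions on hydrogen) in a conductor-like polarizable continuum model of acetonitrile is 5.6 kcal/mol higher than counted from the separated molecules. One caution: in a basis of this size each partner borrows the other's basis functions once the two are close, which lowers the complex and the transition state by a few kcal/mol against the separated molecules (basis-set superposition).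

Next, keep the structures as they are and change only the method that assigns their energies. On the geometries optimised at B3LYP-D3(BJ)/ma-def2-SVP (with p functions on hydrogen), the saddle point's and those of the minima on both sides, the barrier in electronic energy above the separated molecules in a conductor-like polarizable continuum model of acetonitrile comes to 13.1 kcal/mol at B3LYP-D3(BJ)/ma-def2-SVP (with p functions on hydrogen), 21.0 kcal/mol at PBE0-D3(BJ)/def2-TZVP, 23.0 kcal/mol at ωB97X-D/def2-TZVP and 22.7 kcal/mol at ωB97M-V/def2-TZVP.

Last comes the medium, and we can take three of them one at a time. In the first case, going from the gas phase to a conductor-like polarizable continuum model of dichloromethane at B3LYP-D3(BJ)/ma-def2-SVP (with p functions on hydrogen), both on the geometries optimised in a conductor-like polarizable continuum model of acetonitrile, in electronic energy, lowers the barrier, counted from the separated molecules, by 9.1 kcal/mol. In the second, going from the gas phase to a conductor-like polarizable continuum model of acetonitrile at B3LYP-D3(BJ)/ma-def2-SVP (with p functions on hydrogen), both on the geometries optimised in a conductor-like polarizable continuum model of acetonitrile, in electronic energy, lowers the barrier, counted from the separated molecules, by 10.4 kcal/mol. In the third, going from the gas phase to a conductor-like polarizable continuum model of water at B3LYP-D3(BJ)/ma-def2-SVP (with p functions on hydrogen), both on the geometries optimised in a conductor-like polarizable continuum model of acetonitrile, in electronic energy, lowers the barrier, counted from the separated molecules, by 10.6 kcal/mol.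

That leaves the far side of the saddle point, where S2-C4 has formed and chloride has separated from C4. Where does the step lead? The calculation finds a reaction energy in electronic energy between the minima at the two ends of the path at B3LYP-D3(BJ)/ma-def2-SVP (with p functions on hydrogen) in a conductor-like polarizable continuum model of acetonitrile that comes to -4.5 kcal/mol. The step has a reaction energy in electronic energy between the minima at the two ends of the path at ωB97M-V/def2-TZVP//B3LYP-D3(BJ)/ma-def2-SVP (with p functions on hydrogen) in a conductor-like polarizable continuum model of acetonitrile that comes to -0.4 kcal/mol.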